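A forecaster of this step saw the drawn structures and the bonds that change, and it saw none of the calculated energies or lengths. The reaction as drawn is `CC(C)(C)O[C@:1](Oc1ccccc1)([N@@H+:3]1C[C@@H]2CC[C@H](CCS(=O)(=O)O)C[C@@H]2C[C@H]1C(=O)O)[O-:5].c1ccc[nH:9][c:7]1=[O:2]>>c1cccc(O[C@@:1]([OH:5])(OC(C)(C)C)[N:3]2[C@@H](C[C@H]3C[C@@H](CCS(O)(=O)=O)CC[C@H]3C2)C(=O)O)c1.[n:9]1[c:7](cccc1)[OH:2]`. The drawing shows a proton relay through 2-pyridone which converts a zwitterionic tetrahedral adduct into the neutral one. On the left, C1 bears a tert-butoxy group, a phenoxy group, the negatively charged oxygen O5 and the ring nitrogen N3, which carries H3 and a positive charge. The fused bicyclic frame around N3 also carries a carboxylic acid group and a two-carbon chain ending in a sulfonic acid group. In the pyridone, H9 stands on N9 and O2 is double-bonded to C7. As drawn, O5-H9 and H3-O2 form, while N3-H3 and N9-H9 break. In the products, O5 bears the former H9, N3 is neutral and O2 is a hydroxyl oxygen bearing the former H3.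

The forecaster pictured the pyridone lying across the charged pair. It reasoned that separated charges on nearby atoms should be very costly in the gas phase. The forecaster concluded that neutralising them should release a great deal of energy. It expected the reactant to be a high-lying, shallow minimum, and it judged that the transition state should come early in energy. It assumed that zero-point loss in the stretching modes should trim the barrier further. For the two forming bonds, the forecaster reasoned that O5 should remain a strong base. It thought that H9 should be fairly acidic, and it thought that O2 should be only a moderate base toward H3. The forecaster expected H9 to move to O5 before H3 moves to O2. It reasoned that the loss of H9 should make O2 more basic and should draw H3 across. It expected O5-H9 to be short at the transition state, and it expected H3-O2 to be long there.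

Values are gas-phase free energy (Grimme's treatment of low modes, 298 K, 1 atm), counted from the starting minimum; at the reactant end the molecules form a single complex. The energies and coordinates stem from a neural network potential named OrbMol v2. This step has a barrier that comes to 4.1 kcal/mol; the blind guess of 3.0 kcal/mol for the barrier came out 1.1 kcal/mol too low. The same two structures also give a reaction energy that comes to -1.8 kcal/mol from one end of the path to the other, where the products remain together as one complex. At this level, and counted from the starting complex, the step releases less energy than the forecaster expected. A single arrangement and conformer of the partners was followed, and a lower one may exist.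

Now the geometry. The bonds that break measure N3-H3 at 1.04 Å at the start of the path and N9-H9 at 1.05 Å at the reactant end of the path. N3-H3 at the saddle, 1.14 Å, is shorter than N9-H9, 1.47 Å. The Wiberg bond orders stem from GFN2-xTB. The saddle structure carries an N3-H3 bond order of 0.62 at the transition state and an N9-H9 bond order of 0.25. The bonds that form there carry an O5-H9 bond order of 0.61 and an H3-O2 bond order of 0.25. Two bonds to oxygen appear beside them, with a C1-O5 bond order of 1.10 and an O2-C7 bond order of 1.35. The forming bonds measure O5-H9 at 0.99 Å in the path's last minimum and H3-O2 at 0.99 Å at the path's end. At O5, the saddle structure has O5-H9 measuring 1.08 Å at the transition state, and the forecast of 1.20 Å for O5-H9 was 0.12 Å too long. The oxygen of the pyridone comes last: the calculation places H3-O2 at 1.41 Å at the saddle point, and the forecast of 1.40 Å for H3-O2 ended up 0.01 Å too short. The potential approximates ωB97M-V/def2-TZVPD. To match DFT on like steps, the energy of the saddle point was lowered by three tenths of a kcal/mol.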